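I start with the ring. `CO[C:2]1=[CH:1][C@@H:5](c2ccncc2)[C:9]1=O` holds a ring of four carbons. C9 carries the carbonyl oxygen. C2 is bonded to C9 and carries the methoxy group. C5 is also bonded to C9, and it carries the pyridyl ring and one hydrogen. C1 carries one hydrogen and links C2 to C5.

Now the bonds. C9-C5 breaks. C9-C2 rises to a double bond. C1-C5 rises to a double bond. C2-C1 drops to a single bond. The ring is open at that point. C9 is the central carbon of a ketene in the product, and the methoxy group stays on C2.

Next comes the fork. The same four bonds change on both paths. I name each path by the alkene it gives. One path is `CO[C:2]1=[CH:1][C@@H:5](c2ccncc2)[C:9]1=O>>CO[C:2](/[CH:1]=[CH:5]\c1ccncc1)=[C:9]=O`, the Z-alkene path. The other is `CO[C:2]1=[CH:1][C@H:5](c2ccncc2)[C:9]1=O>>CO[C:2](/[CH:1]=[CH:5]/c1ccncc1)=[C:9]=O`, the E-alkene path. The two drawn reactants are mirror images, differing in the mark at C5, but either enantiomer can take either path.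

What would one expect from the structures alone? The forecaster reasoned that the paths would differ only in the sense of rotation at C5. The pyridyl ring would swing away from the ketene end on the way to the E-alkene. It would swing toward the ketene on the way to the Z-alkene. The forecaster argued that inward rotation would bring the flat ring close to the methoxy-bearing carbon. The forecaster thought that outward rotation would let the ring move into open space. It reasoned that the filled pi system of the ring would act as a donor toward the breaking bond. The forecaster argued that inward rotation would force filled orbitals into a repulsive overlap. The forecaster judged that a pyridyl ring would blunt this bias a little and would remain short of a genuine acceptor. The forecaster expected that the E-alkene path would have the lower barrier, and it guessed a figure for the gap.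

What follows is electronic energy at ωB97M-V/def2-TZVP on geometries from B3LYP-D3(BJ)/def2-SVP in the gas phase wherever nothing else is named, with each barrier counted from the minimum at the reactant end of the path. The blind forecast that the E-alkene path would have the lower barrier holds: the barrier in electronic energy above the minimum at the reactant end of the path at ωB97M-V/def2-TZVP//B3LYP-D3(BJ)/def2-SVP in the gas phase on the Z-alkene path, 33.2 kcal/mol, is higher than that on the E-alkene path, 29.2 kcal/mol. Now the margin: the blind forecast of 4.0 kcal/mol for the gap by which the E-alkene path would lie below the other, both barriers taken in electronic energy above the minimum at the reactant end of the path at ωB97M-V/def2-TZVP//B3LYP-D3(BJ)/def2-SVP in the gas phase, came out exactly right, which counts as a hit.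

I set the two barriers side by side. The barrier in electronic energy above the minimum at the reactant end of the path at ωB97M-V/def2-TZVP//B3LYP-D3(BJ)/def2-SVP in the gas phase of the Z-alkene path lies 4.0 kcal/mol above that of the E-alkene path. The E-alkene path is favoured over the Z-alkene path, of the paths computed.

Now I go to the saddle points. The charges are IAO charges and the bond orders are of Wiberg's kind, in the IAO basis, at B3LYP-D3(BJ)/def2-SVP. Where does each saddle point stand along its path? The transition state is late in both paths. How far has C9-C5 gone, and what does C5 carry? The two paths are about the same in the share of its change in bond order that C9-C5 has made and the charge on C5, all at the transition state.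

I turn to C9, the ketene carbon in the making. The calculation has a charge of 0.33 e on C9 at the E-alkene transition state, beside a charge of 0.35 e on C9 at the Z-alkene transition state.

Now the two open ketenes at the far ends of the paths. The reaction energy in electronic energy between the minima at the two ends of the path at ωB97M-V/def2-TZVP//B3LYP-D3(BJ)/def2-SVP in the gas phase on the Z-alkene path, 14.2 kcal/mol, is higher than that on the E-alkene path, 10.6 kcal/mol.

One check remains, on the geometry's own level. I read a barrier on the Z-alkene path of 28.5 kcal/mol in electronic energy above the minimum at the reactant end of the path at B3LYP-D3(BJ)/def2-SVP in the gas phase. Beside it stands a barrier on the E-alkene path of 23.6 kcal/mol in electronic energy above the minimum at the reactant end of the path at B3LYP-D3(BJ)/def2-SVP in the gas phase.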